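`CC(C)/[CH:8]=[S+:1]/[O-:6].Clc1cccc([CH:4]=[CH2:7])c1`

How high is the barrier of one ring-forming addition when only the group on C4 is exchanged, and which other computed quantity changes from member to member along with it? All four members start from the same molecule, `CC(C)/[CH:8]=[S+:1]/[O-:6]`, in which C8 carries an isopropyl group and one hydrogen and is double-bonded to S1, and S1 is joined to O6. The second molecule is an alkene with a methylene end, C7, and an inner carbon, C4, that bears the varied group. The 3-chlorophenyl member shows the whole change: `CC(C)/[CH:8]=[S+:1]/[O-:6].Clc1cccc([CH:4]=[CH2:7])c1>>CC(C)[C@H:8]1[S:1][O:6][C@@H:4](c2cccc(Cl)c2)[CH2:7]1`. C8-C7 forms, and O6-C4 forms in the same step. C8-S1 drops to a single bond in the same step, and C7-C4 drops to a single bond as well. The drawn product ring runs from C8 through S1, O6, C4 and C7 back to C8, five atoms in all, and each product keeps the varied group on C4. At the transition state of every member, the reacting atoms form a ring of five atoms.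

What differs stands directly on C4, the carbon that takes up O6, whereas C7 carries two hydrogens in every member. Three members bear a benzene ring on C4. In `[CH2:7]=[CH:4]c1cccc(Cl)c1`, the 3-chlorophenyl member, one chlorine stands on that ring, with one ring carbon between its own carbon and the carbon bonded to C4. In `[CH2:7]=[CH:4]c1ccccc1F`, the 2-fluorophenyl member, one fluorine stands on the ring carbon next to the one bonded to C4. In `[CH2:7]=[CH:4]c1c(F)c(F)c(F)c(F)c1F`, the pentafluorophenyl member, fluorine occupies all five remaining ring positions, and two of these fluorines lie next to the carbon bonded to C4. The fourth molecule, `C=CC1CCC1`, the cyclobutyl member, carries a saturated four-membered ring, bonded through one of its carbons and free of halogen. The drawings thus sort the series in two ways: benzene ring against saturated ring and, among the benzene rings, one halogen against five. Does the barrier separate the saturated ring from the benzene rings? Do the halogen patterns differ from one another?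

Unless something else is named, an energy here is an electronic energy at ωB97M-V/def2-TZVP on geometries from B3LYP-D3(BJ)/def2-SVP in the gas phase, and a barrier is counted from the separated molecules. Set the ring with one chlorine beside the ring with five fluorines: the barrier in electronic energy above the separated molecules at ωB97M-V/def2-TZVP//B3LYP-D3(BJ)/def2-SVP in the gas phase for the 3-chlorophenyl member, 15.3 kcal/mol, is lower than that for the pentafluorophenyl member, 16.4 kcal/mol. Now set the saturated ring beside the ring with one fluorine: the barrier in electronic energy above the separated molecules at ωB97M-V/def2-TZVP//B3LYP-D3(BJ)/def2-SVP in the gas phase for the cyclobutyl member, 17.7 kcal/mol, is higher than that for the 2-fluorophenyl member, 15.4 kcal/mol. Across the four members the calculation finds a range of 2.4 kcal/mol between the lowest and the highest value of the barrier in electronic energy above the separated molecules at ωB97M-V/def2-TZVP//B3LYP-D3(BJ)/def2-SVP in the gas phase in the series.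

Which other quantity changes from member to member? The reaction energy is the one to take up next, and it compares the separate molecules with the finished ring. Closure of the ring carries a reaction energy for the 3-chlorophenyl member of -35.9 kcal/mol in electronic energy between the separate, relaxed molecules of the two sides at ωB97M-V/def2-TZVP//B3LYP-D3(BJ)/def2-SVP in the gas phase. Beside it stands a reaction energy for the pentafluorophenyl member of -34.9 kcal/mol in electronic energy between the separate, relaxed molecules of the two sides at ωB97M-V/def2-TZVP//B3LYP-D3(BJ)/def2-SVP in the gas phase. The next entry is a reaction energy for the 2-fluorophenyl member of -36.7 kcal/mol in electronic energy between the separate, relaxed molecules of the two sides at ωB97M-V/def2-TZVP//B3LYP-D3(BJ)/def2-SVP in the gas phase. With the saturated ring on C4, the calculation arrives at a reaction energy for the cyclobutyl member of -39.0 kcal/mol in electronic energy between the separate, relaxed molecules of the two sides at ωB97M-V/def2-TZVP//B3LYP-D3(BJ)/def2-SVP in the gas phase.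

The remaining quantities belong to the transition state itself. By bond order is meant the Wiberg bond order in the IAO basis, by charge the IAO charge, at B3LYP-D3(BJ)/def2-SVP. The bond between C8 and C7 joins the carbon that bears the isopropyl group to the methylene end, and C7 stands one atom away from the varied group. How long is that forming bond at the saddle point? In rising order of the length of C8-C7 at the transition state: the pentafluorophenyl member, 2.08 Å, and the 3-chlorophenyl member, 2.10 Å, and the 2-fluorophenyl member, 2.11 Å, about the same; the cyclobutyl member, 2.18 Å.

How far have the two forming bonds come, counted by bond order? On average the two forming bonds stand at 33% of their change in bond order at the transition state of the 3-chlorophenyl member, and on average the two forming bonds stand at 35% of their change in bond order at the transition state of the pentafluorophenyl member. For the remaining pair, on average the two forming bonds stand at 32% of their change in bond order at the transition state of the 2-fluorophenyl member, and on average the two forming bonds stand at 33% of their change in bond order at the transition state of the cyclobutyl member. In the calculation, the transition state is early in all four members.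

The two forming bonds stand at different places relative to the varied group: O6-C4 ends on the carbon that bears it, whereas C8-C7 ends on the methylene carbon. Which of the two has come further? At the transition state of the 3-chlorophenyl member, O6-C4 is less advanced than C8-C7. The two members with fluorine next to the carbon bonded to C4 are the next to read: C8-C7 is further along than O6-C4 at the transition state of the 2-fluorophenyl member, and at the transition state of the pentafluorophenyl member, C8-C7 is further along than O6-C4. How evenly do the two bonds change across the series? In rising order of the synchronicity at the transition state: the 2-fluorophenyl member, 0.60, and the 3-chlorophenyl member, 0.60, about the same; the pentafluorophenyl member, 0.67; the cyclobutyl member, 0.80.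

The remaining quantity is the charge on the atoms of the two forming bonds, beginning with the carbon that bears the varied group. In rising order of the charge on C4 at the transition state: the 2-fluorophenyl member, -0.09 e, and the 3-chlorophenyl member, -0.08 e, and the pentafluorophenyl member, -0.08 e, about the same; the cyclobutyl member, -0.05 e. The methylene end, C7, is the atom that bonds to C8, and the calculation places -0.28 e on C7 at the transition state of the 3-chlorophenyl member and -0.29 e on C7 at the transition state of the pentafluorophenyl member. The same atom in the other two members carries -0.28 e on C7 at the transition state of the 2-fluorophenyl member and -0.31 e on C7 at the transition state of the cyclobutyl member.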